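Question: which bonds change between the labelled atoms of this step, and what barrier does the calculation give for it? Beside the reacting atoms of `CC(C)O[C:4](=[O:8])[CH:6]=[C:3]=[O:1].CCC[CH:9]=[O:10]>>CCC[C@@H:9]1[O:8][C:4](OC(C)C)=[CH:6][C:3](=[O:1])[O:10]1` sit these groups: on C4 an isopropoxy group and the oxygen O8, on C6 a single hydrogen, on C9 a propyl chain and a hydrogen. The step drawn here, read from left to right, is a [4+2] cycloaddition of an alpha-oxoketene with a carbonyl compound to a 1,3-dioxin-4-one. The ketene `CC(C)O[C:4](=[O:8])[CH:6]=[C:3]=[O:1]` holds its labelled atoms in one open chain: O8 is double-bonded to C4, C4 is singly bonded to C6, C6 is double-bonded to C3, and C3 is double-bonded to O1. The aldehyde `CCC[CH:9]=[O:10]` is butanal, with C9 and O10 as its carbonyl group at the end of the propyl chain. Two bonds form in this step. O8, the carbonyl oxygen of the ester group, bonds to the aldehyde carbon: O8-C9 forms. O10, the aldehyde oxygen, bonds to the ketene carbon: C3-O10 forms. O8-C4 drops to a single bond, C6-C3 drops to a single bond, and C9-O10 drops to a single bond. C4-C6 rises to a double bond. O1 is drawn as a carbonyl oxygen on C3 on both sides of the arrow. The product `CCC[C@@H:9]1[O:8][C:4](OC(C)C)=[CH:6][C:3](=[O:1])[O:10]1` holds a new six-membered ring of O8, C4, C6, C3, O10 and C9. In it, C9 bears two ring oxygens, the propyl chain and a hydrogen, and C4 bears the isopropoxy group. Geometries from B3LYP-D3(BJ)/def2-SVP; on them electronic energies in the gas phase, barriers from the complex of the two partners. The two molecules first bind to a complex that lies 1.1 kcal/mol below them at B3LYP/def2-SVP; from the separated molecules the saddle point stands at 7.5 kcal/mol: the barriers here count from the complex, where the climb starts. The depth of the complex is no sharp number here: in a double-zeta basis close partners borrow each other's basis functions, and that lowers both the complex and the transition state by a few kcal/mol against the separated molecules. From B3LYP/def2-SVP to B3LYP-D3(BJ)/def2-SVP this step's barrier goes from 8.6 kcal/mol to 6.8 kcal/mol: by -1.8 kcal/mol. Among the 248 steps of its class computed alike the median move is -0.7 kcal/mol; between -1.7 kcal/mol and +1.4 kcal/mol lie eight of ten: this step lies under the lower end of that span. For a next step of this class computed alike: add the class's median to the barrier at B3LYP/def2-SVP and allow for 2.1 kcal/mol: in eight of ten or more of these steps the sum lay that near the barrier at B3LYP-D3(BJ)/def2-SVP. This step's own sum, 7.9 kcal/mol, misses its barrier at B3LYP-D3(BJ)/def2-SVP by 1.1 kcal/mol: within the allowance; the allowance is the longer of the span's two sides, so a step beyond the span's nearer end can still lie within the allowance; taken as it is, the barrier at B3LYP/def2-SVP misses that at B3LYP-D3(BJ)/def2-SVP by 1.8 kcal/mol; this step is itself among the 248 steps counted.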